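`[CH:7]#[N+:4][NH-:1].C[C:9]#[C:2]c1cccc(C(F)(F)F)c1`

Two bonds have to be made, C7-C2 and N1-C9, in the reaction `[CH:7]#[N+:4][NH-:1].C[C:9]#[C:2]c1cccc(C(F)(F)F)c1>>C[c:9]1[nH:1][n:4][cH:7][c:2]1-c1cccc(C(F)(F)F)c1`. No bond is drawn as breaking outright, but C7-N4 and C2-C9, each a triple bond on the left, stand as ring bonds on the right.

As drawn, from left to right, this step is a 1,3-dipolar cycloaddition of a nitrile imine to an alkyne.

On the left, `[CH:7]#[N+:4][NH-:1]` is a chain of three heavy atoms. C7 carries one hydrogen and is triply bonded to N4, N4 bears the positive formal charge, and N1 bears the negative formal charge and one hydrogen. In `C[C:9]#[C:2]c1cccc(C(F)(F)F)c1`, C9 carries a methyl group, and C2 carries a phenyl ring with a trifluoromethyl group at its meta position. The new bond C7-C2 ties one end of the chain to the carbon that holds the phenyl ring, and the new bond N1-C9 ties the other end to the carbon that holds the methyl group.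

The product `C[c:9]1[nH:1][n:4][cH:7][c:2]1-c1cccc(C(F)(F)F)c1` carries a five-membered ring. Going round it, one meets C9, N1, N4, C7 and C2, with the methyl group on C9 and the substituted phenyl ring on C2. The structures alone leave the place and the height of the transition state open.

The new bonds are followed here by their lengths and bond orders, and bond orders are Wiberg bond orders in the IAO basis. Energies come in as well, and here the level is B3LYP-D3(BJ)/def2-SVP in the gas phase, energies are told in electronic energy and a barrier is measured from the complex of the two partners, save where something else is named. The path has a single stage.

Where on the way does the transition state lie? The transition state is reached at 22% of the stretch of the path in which the bonds change.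

And how much of the bond change has taken place there? The two forming bonds have made 16% of their change in bond order at the transition state, on average: by that measure (under 40% early, over 60% late) it is early; where it lies on the way, in per cent of the stretch, is another measure.

How far apart stand C7 and C2, and N1 and C9, at this place on the path? 22% into the stretch of the path in which the bonds change, the electronic energy at B3LYP-D3(BJ)/def2-SVP in the gas phase stands at 14.2 kcal/mol above the complex of the two partners; C7-C2 is 2.32 Å long (bond order 0.23), N1-C9 is 2.41 Å long (0.20).

How high is the transition state? The calculation gives a barrier that comes to 14.2 kcal/mol above the complex of the two partners, in electronic energy at B3LYP-D3(BJ)/def2-SVP in the gas phase. Beside it stands a barrier that comes to 15.0 kcal/mol above the complex of the two partners, in electronic energy at ωB97M-V/def2-TZVP//B3LYP-D3(BJ)/def2-SVP in the gas phase.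

Past the barrier, the pairs to look at are again C7 with C2 and N1 with C9. 75% into the stretch of the path in which the bonds change, the electronic energy at B3LYP-D3(BJ)/def2-SVP in the gas phase stands at 43.2 kcal/mol below the complex of the two partners; C7-C2 is 1.61 Å long (bond order 1.02), N1-C9 is 1.81 Å long (0.89).

The point at 75% of that stretch is not the path's end: its energy stands 58.0 kcal/mol above the minimum at the product end of the path. The step comes with a -101.2 kcal/mol reaction energy between the minima at the two ends of the path, in electronic energy at B3LYP-D3(BJ)/def2-SVP in the gas phase.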